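`CC[N+:3](=[CH2:7])[O-:5].CC(C)C[C:6]#[CH:4]`

The ring in which the bonds change has five atoms: C7, N3 and O5 from one partner, C6 and C4 from the other. The reaction as drawn is `CC[N+:3](=[CH2:7])[O-:5].CC(C)C[C:6]#[CH:4]>>CC[N:3]1[CH2:7][C:6](CC(C)C)=[CH:4][O:5]1`. As drawn, from left to right, this step is a 1,3-dipolar cycloaddition of a nitrone to an alkyne.

In the one partner, N3 carries an ethyl group and a formal positive charge, and O5, bonded to N3, carries a formal negative charge. C7 is a methylene end, joined to N3 by a double bond. In the other partner, C6 and C4 are joined by a triple bond. C4 carries a hydrogen, and C6 carries a branched alkyl chain.

Two bonds form: C7-C6 and O5-C4. The methylene end C7 goes to the carbon with the chain, and O5 goes to the carbon with the hydrogen. C7-N3 drops to a single bond. C6-C4 is drawn as a double bond in the product. N3 and O5 carry no formal charge there. N3 is then bonded to its ethyl group, to C7 and to O5, and C4 is bonded to O5 and to C6. The drawn product holds a five-membered ring with one carbon-carbon double bond.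

Three things are open: where the transition state lies, what the energy of the whole step is, and how high the barrier stands. What follows is electronic energy at B3LYP-D3(BJ)/def2-SVP in the gas phase, with each barrier counted from the complex of the two partners, wherever nothing else is named. By bond order is meant the Wiberg bond order in the IAO basis, by charge the IAO charge. The path runs in one stage.

The two bonds to watch are C7-C6 and O5-C4, and the path is told here by those four atoms. 4% of the way along the stretch of the path in which the bonds change, the electronic energy at B3LYP-D3(BJ)/def2-SVP in the gas phase lies 9.7 kcal/mol above the complex of the two partners; C7-C6 measures 2.64 Å (bond order 0.07), O5-C4 measures 2.46 Å (0.07).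

Where does the transition state lie? The transition state comes at 42% of the stretch of the path in which the bonds change. Judged by how far the bond changes have come at the transition state, 33% on average (under 40% early, over 60% late), the transition state is early; the per cent of the stretch says where it lies on the way, which is another measure.

How far apart do C7 and C6, and O5 and C4, stand at that point? 42% of the way along the stretch of the path in which the bonds change, the electronic energy at B3LYP-D3(BJ)/def2-SVP in the gas phase lies 17.8 kcal/mol above the complex of the two partners; C7-C6 measures 2.16 Å (bond order 0.36), O5-C4 measures 2.10 Å (0.33). At 42% of that stretch the path is not yet at its end: the energy there lies 57.3 kcal/mol above the minimum at the product end of the path. The calculation gives a reaction energy of -39.5 kcal/mol in electronic energy between the minima at the two ends of the path at B3LYP-D3(BJ)/def2-SVP in the gas phase.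

How high is the barrier of the step? In the calculation, the climb to the transition state is a 17.8 kcal/mol barrier in electronic energy above the complex of the two partners at B3LYP-D3(BJ)/def2-SVP in the gas phase. Beside it stands a 21.0 kcal/mol barrier in electronic energy above the complex of the two partners at ωB97M-V/def2-TZVP//B3LYP-D3(BJ)/def2-SVP in the gas phase.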